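Take the drawing as it stands, `CC(=O)c1ccc(C[C:3]#[CH:2])cc1.C[S:5][OH:9]>>CC(=O)c1ccc(C/[CH:3]=[CH:2]/[S@:5](C)=[O:9])cc1`, and look at what sits on the reacting atoms. C2 is the end carbon of the alkyne and carries one hydrogen. C3, its neighbour across the triple bond, carries a methylene group, and that methylene links to a benzene ring with an acetyl group at the para position. On the other molecule, S5 carries a methyl group and O9, and O9 carries H9. Now compare the two sides. C2-S5 forms on the end carbon, C3-H9 forms on its neighbour, and O9-H9 breaks. The triple bond of the alkyne ends up as a double bond, and the oxygen stays on sulfur, with S5-O9 going from a single to a double bond.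

As drawn, from left to right, this step is a syn addition of a sulfenic acid to an alkyne over five centres, giving the vinyl sulfoxide.

How high is the barrier to this change, and how far does that number differ from one level to the next? The saddle point and the minima on both sides were optimised at B3LYP-D3(BJ)/def2-SVP, and each other level is a single point on those geometries. Barriers are counted from the complex of the two partners; unless something else is named they are given in electronic energy, in the gas phase, at B3LYP-D3(BJ)/def2-SVP.

The shifts come first. For the first single-point level, with B3LYP-D3(BJ)/def2-SVP as the reference, M06-2X/def2-TZVP//B3LYP-D3(BJ)/def2-SVP gives a barrier, counted from the complex of the two partners, that is 3.5 kcal/mol higher, in electronic energy in the gas phase. For the second, with B3LYP-D3(BJ)/def2-SVP as the reference, ωB97M-V/def2-TZVP//B3LYP-D3(BJ)/def2-SVP gives a barrier, counted from the complex of the two partners, that is 3.0 kcal/mol higher, in electronic energy in the gas phase.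

A synthetic chemist still wants the barrier itself for this alkyne and this sulfenic acid. In the calculation, with the saddle point and the minima on both sides kept as optimised at B3LYP-D3(BJ)/def2-SVP, the barrier in electronic energy above the complex of the two partners in the gas phase comes to 19.8 kcal/mol at B3LYP-D3(BJ)/def2-SVP, 23.3 kcal/mol at M06-2X/def2-TZVP and 22.8 kcal/mol at ωB97M-V/def2-TZVP.

How do the two ends of the path compare in energy? The calculation finds a reaction energy in electronic energy between the minima at the two ends of the path at B3LYP-D3(BJ)/def2-SVP in the gas phase that comes to -15.2 kcal/mol. Next comes a reaction energy in electronic energy between the minima at the two ends of the path at M06-2X/def2-TZVP//B3LYP-D3(BJ)/def2-SVP in the gas phase that comes to -20.9 kcal/mol. The remaining single point gives a reaction energy in electronic energy between the minima at the two ends of the path at ωB97M-V/def2-TZVP//B3LYP-D3(BJ)/def2-SVP in the gas phase that comes to -23.9 kcal/mol.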